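The reacting atoms and the groups on them can be read from the reaction as drawn: `COC(=O)[C@@:7]12C[C@](C)(OC)[C@@H:3]([CH:4]=[N:5]1)[N:6]=[N:9]2>>COC(=O)[C:7]1=[N:5][CH:4]=[CH:3][C@@](C)(OC)C1.[N:6]#[N:9]`. As drawn, from left to right, this step is a retro-Diels-Alder loss of dinitrogen from the bicyclic adduct of an azine and an alkene.

What sits on the two carbons that hold the nitrogen pair? C7 carries the ester group, a methylene carbon, N5 and N9. C3 carries one hydrogen, C4, N6 and a ring carbon that bears a methyl group and a methoxy group. That substituted carbon is also bonded to the methylene carbon.

What lies between these two carbons in the reactant? The reactant is a bicycle with C7 and C3 as its bridgeheads. Three bridges of two atoms each join them: N5 with C4, N9 with N6, and the methylene carbon with its substituted neighbour. C4 carries one hydrogen and has a double bond to N5, while N5 has no substituent. N6 and N9 share a double bond, and neither has a substituent.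

What stands on the product side? There are two separate molecules. One is dinitrogen, made of N6 and N9. The other is a single ring of six atoms, five carbons and one nitrogen.

Which bonds are gone? C7-N9 breaks, and N6-C3 breaks.

Which bonds are new? No pair of atoms is newly bonded. Among the pairs that stay bonded, N9-N6 rises to a triple bond. C7-N5 rises to a double bond, C3-C4 rises to a double bond, and C4-N5 drops to a single bond.

One set of geometries, optimised at B3LYP-D3(BJ)/def2-SVP, serves both levels; by reaction energy is meant the difference between the separate, relaxed molecules of the two sides; the energies are electronic, in the gas phase. This step's reaction energy reads -35.9 kcal/mol at B3LYP-D3(BJ)/def2-SVP and -37.8 kcal/mol at ωB97M-V/def2-TZVP: a shift of -1.9 kcal/mol. Among the 538 steps counted for this class, the median shift is -3.1 kcal/mol and eight of ten fall between -3.6 kcal/mol and -2.4 kcal/mol; this step is among those counted and lies over that span. On a further step of the class, the class's rule gives that step's reaction energy at ωB97M-V/def2-TZVP as the one at B3LYP-D3(BJ)/def2-SVP less 3.1 kcal/mol, give or take 0.7 kcal/mol, as far as that span reaches from the median; that margin is on the change of level alone. This step by the rule: -35.9 kcal/mol less 3.1 kcal/mol comes to -39.0 kcal/mol; at ωB97M-V/def2-TZVP the calculation gives -37.8 kcal/mol, a gap of 1.2 kcal/mol, outside the margin.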